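`C=C/[CH:2]=[N+:6](/C)[O-:9].FC[C:4]#[CH:1]>>C=C[C@H:2]1[N:6](C)[O:9][C:4](CF)=[CH:1]1`

`C/[CH:2]=[N+:6](/C)[O-:9].FC[C:4]#[CH:1]>>C[C@@H:2]1[N:6](C)[O:9][C:4](CF)=[CH:1]1`

The two reactions drawn here belong to one class: read from left to right, each is a 1,3-dipolar cycloaddition of a nitrone to an alkyne.

Both reactions share the alkyne, a terminal alkyne whose triple bond runs between C1, which carries hydrogen, and C4, which carries a fluoromethyl group. Both also share the core of the nitrone: C2 is double-bonded to N6, N6 bears a formal positive charge and a methyl group, and O9, bonded to N6, bears a formal negative charge. In the vinyl member and the methyl member alike, two bonds form in the one step as drawn: C2-C1 and O9-C4. None breaks. C2-N6 drops to a single bond, and C1-C4 becomes a double bond. The one group that is changed stands on C2: a vinyl group in the vinyl member, a methyl group in the methyl member. C2 is itself a reacting atom, the carbon at which C2-C1 forms. The carbon-carbon double bond of the vinyl group is drawn unchanged in the product. Each product is a neutral ring of five atoms, in the sequence C2, N6, O9, C4, C1, with its double bond between C1 and C4. The ring keeps the methyl group on N6 and the fluoromethyl group on C4. C2 carries one hydrogen and the varied group, and it is a stereocentre in each product.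

Both kinds of energy rest on the geometries computed at B3LYP-D3(BJ)/def2-SVP, and the harmonic frequencies are computed there too; which barrier is the lower is said only for gaps over 1.0 kcal/mol; the level B3LYP-D3(BJ)/def2-SVP and the gas phase apply to every barrier here; for either member a barrier is the height above the separated molecules; a free energy here means 298.15 K and an ideal gas at 1 atm for every molecule; two freely moving molecules have become one body at the saddle point, which trades translation and rotation for vibration, and the free energy counts this trade where the electronic energy does not. In electronic energy, the vinyl member has a barrier of 8.0 kcal/mol and the methyl member one of 5.8 kcal/mol, a gap of 2.2 kcal/mol with the methyl member as the lower. The vinyl member comes to a barrier of 21.5 kcal/mol in free energy, the methyl member to one of 19.9 kcal/mol; the gap is 1.6 kcal/mol, and the lower barrier is the methyl member's. With the change of the kind of energy the vinyl member's barrier moves by +13.5 kcal/mol and the methyl member's by +14.1 kcal/mol; taken as the methyl member's barrier less the vinyl member's, the gap is -2.2 kcal/mol in electronic energy and -1.6 kcal/mol in free energy, a move of 0.6 kcal/mol. With 264 pairs of 272 reactions of this class counted, a barrier's move has a median size of 13.4 kcal/mol, a gap's move one of 0.5 kcal/mol, and eight of ten gaps move by no more than 0.9 kcal/mol; of the 181 pairs whose gap is called in electronic energy, the order in free energy is the same in 162, the reverse in none and too close to call in 19; this pair is among those counted. Where a further pair of the class comes in, the estimate of the gap in free energy is the gap in electronic energy, to within 0.9 kcal/mol in eight cases of ten; the barriers themselves move at least twice as far: 13.4 kcal/mol in the median against 0.5 kcal/mol; how true the harmonic treatment is lies outside these numbers. This pair's gap moves by 0.6 kcal/mol, within the allowance of 0.9 kcal/mol; the order of the two holds, with the methyl member the lower in electronic energy as in free energy.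

How often such an estimate holds was counted on some computed cases of the class; for further cases it may hold less often.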